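Which bonds change when this ketene reacts with an aldehyde, and how high is the barrier?

Take the groups from the drawing, in `C[C:2](=[O:7])[C:8](C1CCC1)=[C:6]=[O:9].C[CH:4]=[O:10]>>C[C:2]1=[C:8](C2CCC2)[C:6](=[O:9])[O:10][C@H:4](C)[O:7]1`: C2 carries a methyl group and its oxygen O7, C8 carries the cyclobutyl group, and C4 carries a methyl group and a hydrogen. As drawn, from left to right, this step is a [4+2] cycloaddition of an alpha-oxoketene with a carbonyl compound to a 1,3-dioxin-4-one.

Look at the ketene, `C[C:2](=[O:7])[C:8](=[C:6]=[O:9])C1CCC1`, as a chain. C2 is a ketone carbon, double-bonded to O7. C8 is joined to C2 by a single bond and to C6 by a double bond, and C6 is also double-bonded to O9. The four atoms O7, C2, C8 and C6 make an open chain, and both ends of that chain react. The aldehyde, `C[CH:4]=[O:10]`, brings the two atoms of its double bond, C4 and O10.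

Two new single bonds join the molecules. O7-C4 forms at one end of the chain, linking the ketone oxygen to the aldehyde carbon. C6-O10 forms at the other end, linking the ketene carbon to the aldehyde oxygen. Inside the chain, O7-C2 drops to a single bond, C2-C8 rises to a double bond, and C8-C6 drops to a single bond. In the aldehyde, C4-O10 drops to a single bond. The cyclobutyl group and both methyl groups stay as drawn.

The product, `C[C:2]1=[C:8](C2CCC2)[C:6](=[O:9])[O:10][C@H:4](C)[O:7]1`, has a new six-membered ring with two oxygen atoms in it. Within that ring, C6 now bears O9 and O10, and C4 bears O7 and O10 and is drawn as a stereocentre.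

Counted from the separated molecules; in this class two molecules meet at the saddle point; all at B3LYP-D3(BJ)/def2-SVP in the gas phase, the geometries and harmonic frequencies too. Added here is the change in zero-point energy, the energy that a molecule's vibrations keep even at absolute zero. The barrier goes from 2.4 kcal/mol in electronic energy to 4.2 kcal/mol with zero-point energy: by +1.8 kcal/mol. 66 reactions of the class are counted: their median correction is +1.8 kcal/mol, and four of five run from +1.4 kcal/mol to +2.2 kcal/mol. Adding 1.8 kcal/mol to the electronic barrier of each of these reactions gave the one with zero-point energy to within 0.4 kcal/mol in at least four cases in five: the margin to keep. Here: 2.4 kcal/mol plus 1.8 kcal/mol makes 4.2 kcal/mol, against 4.2 kcal/mol computed: 0.0 kcal/mol apart, inside the margin.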